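Notes to self on this azide step. What the forecaster could see: the two structures, the bonds that change, the level, the medium and what was asked. What it could not see: any number of the calculation.

The reaction as drawn: `Clc1cccc([N:7]=[N+:4]=[N-:2])c1.COC(=O)[CH:5]=[CH2:9]>>COC(=O)[C@@H:5]1[N:2]=[N:4][N:7](c2cccc(Cl)c2)[CH2:9]1`.

As drawn, from left to right, this step is a 1,3-dipolar cycloaddition of an azide to an alkene.

Partner A is `[N-:2]=[N+:4]=[N:7]c1cccc(Cl)c1`, which bears N2, N4 and N7, and partner B is `[CH2:9]=[CH:5]C(=O)OC`, which bears C5 and C9.

Read the drawing before anything else. N7 carries the aryl ring, with the chlorine meta to the azide. C5 carries the ester group, and C9 is the methylene end of the alkene. Two bonds form, N7-C9 and N2-C5, and these close a five-membered ring of N2, N4, N7, C9 and C5. In the drawn product N7-N4 drops to a single bond, and C9-C5 drops to a single bond as well.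

Here is what the forecaster thought from those structures alone. The forecaster pictured the azide as a linear dipole with its negative end at N2 and its aryl-bearing end at N7. The forecaster reasoned that the ester group would pull density out of the double bond and make C9 the more electrophilic end. It reasoned that the ester-bearing C5 would be the less inviting site for an incoming nitrogen. The forecaster expected N7-C9 to be the shorter of the two forming bonds at the saddle point, and it expected N2-C5 to be the longer one. The forecaster pictured both forming bonds as long at that point. The forecaster judged that the meta chlorine would be a mild withdrawing group on the azide and would nudge the barrier upward a little. It guessed a barrier from the chlorine and from the aryl nitrogen landing on the terminal carbon. The forecaster expected the transition state to be central.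

Geometry comes next. The reacting atoms form a ring of five atoms at the transition state, and the ester carbonyl is s-cis, with its oxygen on the same side of its bond to C5 as the double bond C9-C5. The optimised structure has an N7-C9 distance of 2.06 Å at the transition state. The forecast of 2.10 Å for N7-C9 was 0.04 Å too long, which counts as a hit. For the other forming bond the calculation has an N2-C5 distance of 2.21 Å. The forecast of 2.30 Å for N2-C5 was 0.09 Å too long, which counts as a hit. The product end of the path has an N7-C9 distance of 1.46 Å at the product end of the path and an N2-C5 distance of 1.50 Å.

Now the electrons in those bonds. Bond orders are Wiberg bond orders in the IAO basis and charges are IAO charges, at B3LYP-D3(BJ)/def2-SVP. At the transition state the forming bonds carry a bond order of 0.38 for N7-C9 at the transition state and a bond order of 0.32 for N2-C5. Inside the partners, the bonds stand at a bond order of 1.50 for C9-C5, a bond order of 1.38 for N7-N4 and a bond order of 2.13 for N2-N4. On the path as a whole, along the path the bonds change in one stage. How far have the two forming bonds come at the saddle point? N7-C9 has made 39% of its change in bond order at the transition state, and N2-C5 has made 33% of its change in bond order. The two forming bonds have made 36% of their change in bond order on average. The blind forecast that the transition state would be central does not hold: the transition state is early.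

Charges go beside their reactant values, starting with the two azide ends. The reactant end of the path has N7 with a charge of -0.25 e at the reactant end of the path and N2 with a charge of -0.17 e. The transition state has N7 with a charge of -0.15 e at the transition state and N2 with a charge of -0.13 e. For the two alkene carbons, the reactant end of the path has C9 with a charge of -0.23 e at the reactant end of the path and C5 with a charge of -0.19 e. The transition state has C9 with a charge of -0.21 e at the transition state and C5 with a charge of -0.21 e. Counted over whole molecules, the saddle point shows a net charge of 0.00 e on partner A at the transition state and a net charge of 0.00 e on partner B at the transition state.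

On to orbitals and energies. Energies are given in electronic energy at ωB97M-V/def2-TZVP//B3LYP-D3(BJ)/def2-SVP in the gas phase and a barrier is counted from the separated molecules, unless something else is named. Partner A brings the HOMO of partner A at -6.6 eV at B3LYP-D3(BJ)/def2-SVP and the LUMO of partner A at -1.3 eV at B3LYP-D3(BJ)/def2-SVP. Partner B brings the HOMO of partner B at -7.6 eV at B3LYP-D3(BJ)/def2-SVP and the LUMO of partner B at -1.4 eV at B3LYP-D3(BJ)/def2-SVP. Pairing the frontier orbitals across the partners, the gap from the HOMO of partner A to the LUMO of partner B at B3LYP-D3(BJ)/def2-SVP, 5.2 eV, is smaller than the gap from the HOMO of partner B to the LUMO of partner A at B3LYP-D3(BJ)/def2-SVP, 6.3 eV. Over the whole step, the calculation arrives at a reaction energy that comes to -28.7 kcal/mol in electronic energy between the separate, relaxed molecules of the two sides at ωB97M-V/def2-TZVP//B3LYP-D3(BJ)/def2-SVP in the gas phase.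

What does it cost to reach the saddle point? Split into distortion and interaction, the 20.1 kcal/mol of electronic energy to distort partner A, the 6.0 kcal/mol of electronic energy to distort partner B and the electronic interaction energy of -15.5 kcal/mol between them add up to the barrier of 10.6 kcal/mol in electronic energy above the separated molecules at B3LYP-D3(BJ)/def2-SVP in the gas phase. The barrier to keep for this step is a barrier that comes to 16.2 kcal/mol in electronic energy above the separated molecules at ωB97M-V/def2-TZVP//B3LYP-D3(BJ)/def2-SVP in the gas phase. The blind forecast of 18.0 kcal/mol for the barrier in electronic energy above the separated molecules at ωB97M-V/def2-TZVP//B3LYP-D3(BJ)/def2-SVP in the gas phase was 1.8 kcal/mol too high, which counts as a hit.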